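Student: How far does the barrier of this step move between two kinds of calculation, does it go with its class, and what do I allow for on a next step of the class?

Tutor: The bonds to make and break are read off the reaction as drawn: `[Cl:7][C:2][Cl:5].C[Si](C)(C)[C:6]#[CH:9]>>C[Si](C)(C)[C:6]1=[CH:9][C@:2]1([Cl:7])[Cl:5]`.

The step drawn here, read from left to right, is an addition of a singlet carbene to an alkyne (a cyclopropene forms).

Two bonds have to be made, C2-C9 and C2-C6, and none has to be broken. Both new bonds start from the same atom, C2, and they end on the two atoms of one triple bond. C9-C6 drops to a double bond in the same step. The bonds from C2 to chlorine, Cl7-C2 and C2-Cl5, are drawn single on both sides of the arrow, and each chlorine stays on C2.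

Now the molecules. The carbene is dichlorocarbene: C2 is its one carbon, bonded to Cl7 and Cl5 and to nothing else, so it has two bonds as drawn and carries no hydrogen. Its two chlorines are alike as drawn, even though they have two labels. The other molecule is trimethylsilylacetylene, a terminal alkyne, whose triple bond joins C6 and C9. C9 carries one hydrogen. C6 carries a silicon atom, and that silicon bears three methyl groups. The two ends of the triple bond therefore differ: a hydrogen at one, the trimethylsilyl group at the other. Neither molecule carries a formal charge, and nothing leaves: every atom on the left stands on the right.

What is new in the product is a three-membered ring of C2, C6 and C9, with the ring double bond between C6 and C9. C2 now has four bonds, two to chlorine and two to ring carbons, while C6 still bears the trimethylsilyl group and C9 its hydrogen.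

The geometries come from B3LYP-D3(BJ)/def2-SVP; the barriers, electronic energies in the gas phase, count from the complex of the two partners. Counted from the separated molecules this step's barrier at B3LYP-D3(BJ)/def2-SVP is negative, -2.3 kcal/mol: the two first bind to a complex 5.9 kcal/mol below them, and the saddle point still lies below where they started; so the barriers here count from that complex. Keep basis-set superposition in mind: with a double-zeta basis, partners that sit close use each other's basis functions, so the complex and the saddle point both come out a few kcal/mol too low relative to the separated molecules. At B3LYP-D3(BJ)/def2-SVP this step's barrier is 3.6 kcal/mol, at ωB97M-V/def2-TZVP 7.6 kcal/mol: a move by +4.0 kcal/mol. Eight of ten of the 111 steps of its class computed alike show a move between +2.4 kcal/mol and +5.5 kcal/mol, with a median of +3.5 kcal/mol: this step lies inside that span. The barrier at B3LYP-D3(BJ)/def2-SVP with the class's median added came within 2.0 kcal/mol of the barrier at ωB97M-V/def2-TZVP in eight of ten or more of these steps: allow for as much on a next step of the class. For this step too the sum came within the allowance: 7.1 kcal/mol, 0.5 kcal/mol from its barrier at ωB97M-V/def2-TZVP; without the median added the miss is 4.0 kcal/mol; this step is itself among the 111 steps counted.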